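`C[CH:1]=[N+:5]=[N-:4].CO[C:2](C)=[CH2:9]`

Look at the ring of five atoms in which the bonds change: C1, N5, N4, C9 and C2. Here is the reaction as drawn: `C[CH:1]=[N+:5]=[N-:4].CO[C:2](C)=[CH2:9]>>CO[C@@:2]1(C)[C@H:1](C)[N:5]=[N:4][CH2:9]1`.

As drawn, from left to right, this step is a 1,3-dipolar cycloaddition of a diazo compound to an alkene.

Take the left-hand side of the arrow and read the labels with care. In the first reactant, C1 carries a methyl group and a hydrogen and is joined to N5, and N5 is joined to the terminal nitrogen N4. The drawing gives N5 a formal positive charge and N4 a formal negative charge. In the second reactant, C2 carries a methoxy group and a methyl group, and a double bond joins it to the methylene end, C9.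

What has to happen to close the ring? Two bonds form, C1-C2 and N4-C9. And what becomes of the bonds already there? C1-N5 drops to a single bond. C2-C9 drops to a single bond.

Now read the right-hand side. You find a ring of five atoms that runs from C2 to C1, on to N5 and N4, then to C9 and back to C2. Both nitrogens are neutral in this drawing. C2 still has its methoxy group and its methyl group, C1 still has its methyl group and its hydrogen, and both carbons are drawn as stereocentres.

The structures have told you what you can read from them. You need two conventions for what comes next. Energies are given in electronic energy at B3LYP-D3(BJ)/def2-SVP in the gas phase and a barrier is counted from the complex of the two partners, unless something else is named. In the same way, by bond order is meant the Wiberg bond order in the IAO basis, by charge the IAO charge.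

Where does the transition state lie? The transition state comes at 40% of the stretch of the path in which the bonds change. Now look at C1-C2 and N4-C9: the point at 40% of the stretch of the path in which the bonds change has an electronic energy at B3LYP-D3(BJ)/def2-SVP in the gas phase of 23.8 kcal/mol above the complex of the two partners, with 2.24 Å for C1-C2 (bond order 0.35), 2.23 Å for N4-C9 (0.34).

How high is the climb? It comes out as a 23.8 kcal/mol barrier at B3LYP-D3(BJ)/def2-SVP in the gas phase, in electronic energy, above the complex of the two partners. Beside it stands a 26.4 kcal/mol barrier at ωB97M-V/def2-TZVP//B3LYP-D3(BJ)/def2-SVP in the gas phase, in electronic energy, above the complex of the two partners.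

How far have the bond changes come at the transition state? Judged by how far the bond changes have come at the transition state, 36% on average (under 40% early, over 60% late), the transition state is early; the per cent of the stretch says where it lies on the way, which is another measure. Along the path the bonds change in one stage.

Go on along the path, and keep your eye on C1-C2 and N4-C9: the point at 76% of the stretch of the path in which the bonds change has an electronic energy at B3LYP-D3(BJ)/def2-SVP in the gas phase of 5.8 kcal/mol above the complex of the two partners, with 1.84 Å for C1-C2 (bond order 0.79), 1.87 Å for N4-C9 (0.77). From the point at 76% of that stretch the energy has 27.8 kcal/mol yet to fall to the minimum at the product end of the path. The calculation gives a -22.0 kcal/mol reaction energy at B3LYP-D3(BJ)/def2-SVP in the gas phase, in electronic energy, between the minima at the two ends of the path. B3LYP-D3(BJ)/def2-SVP puts this step's reaction energy too high: on the same geometries ωB97M-V/def2-TZVP gives -30.2 kcal/mol.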